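Study notes, for later use, on `FC(F)[CH2:7][OH:3].CC[N:5]=[C:4](C)C>>FC(F)[CH:7]=[O:3].CC[NH:5][CH:4](C)C`.

The forecaster pictured H7 moving from C7 to C4 as a hydride equivalent while H3 would move from O3 to N5. As drawn, from left to right, this step is an uncatalysed transfer of two hydrogens from an alcohol to an imine. Partner A is `[OH:3][CH2:7]C(F)F`, which bears H3, O3, C7 and H7, and partner B is `CC[N:5]=[C:4](C)C`, which bears C4 and N5.

Reading the drawing before anything else: C7 carries the difluoromethyl group, the hydroxyl group O3-H3, H7 and one more hydrogen. C4 carries two methyl groups and is double-bonded to N5, and N5 carries the ethyl group. On the right-hand side H7-C4 and H3-N5 are new, while H7-C7 and O3-H3 are gone. C7-O3 rises to a double bond and C4-N5 drops to a single bond. Both moving hydrogens start on the same molecule and end on the same molecule, so an aldehyde and an amine are the two products.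

Back to the forecast, starting with the barrier. The forecaster reasoned that the difluoromethyl group on C7 would make the departure of H7 harder. The same group should make H3 more acidic, and that should ease its move to N5. The forecaster argued that the two methyl groups on C4 would make that carbon less electrophilic, which would slow the arrival of H7. The ethyl group on N5 should raise the basicity of the nitrogen and help it accept H3. The forecaster judged that the hydride half would be the main difficulty, and that bringing two molecules together should add to the barrier.

Then the look of the transition state. The forecaster expected a late transition state, since the fluorines beside the new carbonyl would destabilise the aldehyde. H7 should already be close to C4 at that point, and O3-H3 should be clearly stretched. The forecaster assumed that H3 would have largely moved toward N5 by then.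

Now the calculation, beginning with the structure. The stationary point it locates has a single imaginary frequency of 561i cm-1. Where do the two moving hydrogens stand there? Start from C7, where the path opens with H7-C7 measuring 1.11 Å at the reactant end of the path; next comes H7-C7 measuring 1.26 Å at the transition state. Now C4, the atom receiving H7. The path finishes with H7-C4 measuring 1.12 Å at the product end of the path, and between the ends stands H7-C4 measuring 1.53 Å at the transition state. The forecast of 1.35 Å for H7-C4 turned out 0.18 Å too short.

Same exercise for the other hydrogen, on the oxygen side. The alcohol opens with O3-H3 measuring 1.00 Å at the reactant end of the path, and the optimised structure then has O3-H3 measuring 1.62 Å at the transition state. The forecast of 1.20 Å for O3-H3 turned out 0.42 Å too short. At the nitrogen, the path finishes with H3-N5 measuring 1.02 Å at the product end of the path, and the computed saddle point has H3-N5 measuring 1.06 Å at the transition state.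

Lengths alone leave the bookkeeping open, so bond orders next. For the record: by bond order is meant the Wiberg bond order in the IAO basis, by charge the IAO charge, at B3LYP-D3(BJ)/def2-SVP. Taking the carbon-bound hydrogen and the oxygen-bound hydrogen in turn, the bond order of H7-C4 at the transition state, 0.31, is smaller than that of H3-N5, 0.75. On the breaking side, the bond order of H7-C7 at the transition state, 0.59, is larger than that of O3-H3, 0.14. Between the heavy atoms the computed structure has C7-O3 with a bond order of 1.35 at the transition state and C4-N5 with a bond order of 1.37.

How far along is each bond, then? For the oxygen-bound hydrogen, O3-H3 stands at 81% of its change in bond order, and H3-N5 stands at 79% of its change in bond order. For the carbon-bound hydrogen, H7-C7 stands at 37% of its change in bond order, and H7-C4 stands at 34% of its change in bond order. The four forming and breaking bonds have made 58% of their change in bond order on average. The blind forecast that the transition state would be late does not hold: the saddle point is central.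

Next, the sequence along the path. Along the path the bonds change in one stage. Along the path O3-H3 and H3-N5 change together, and along the path O3-H3 changes before H7-C4. Also worth writing down: along the path H3-N5 changes before H7-C7.

What moves across the saddle point? Of the stretching of the four forming and breaking bonds in the imaginary mode, H7-C4 makes up 43%. For the oxygen side, of the stretching of the four forming and breaking bonds in the imaginary mode, O3-H3 makes up 33%.

Energies come last in these notes. The convention: what follows is free energy (harmonic, 1 atm) at ωB97M-V/def2-TZVP on geometries from B3LYP-D3(BJ)/def2-SVP in the gas phase, with each barrier counted from the separated molecules, wherever nothing else is named. Now the electronic terms: the 95.8 kcal/mol of electronic energy to distort partner A, the 10.6 kcal/mol of electronic energy to distort partner B and the electronic interaction energy of -93.1 kcal/mol between them add up to the barrier of 13.3 kcal/mol in electronic energy above the separated molecules at B3LYP-D3(BJ)/def2-SVP in the gas phase. Comparing the two partners directly, the electronic distortion energy of partner B at B3LYP-D3(BJ)/def2-SVP in the gas phase, 10.6 kcal/mol, is smaller than that of partner A, 95.8 kcal/mol.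

The frontier orbitals are worth a line as well. The gap from the HOMO of partner B to the LUMO of partner A at B3LYP-D3(BJ)/def2-SVP, 7.8 eV, is smaller than the gap from the HOMO of partner A to the LUMO of partner B at B3LYP-D3(BJ)/def2-SVP, 8.1 eV. The levels behind that gap are the HOMO of partner B at -6.4 eV at B3LYP-D3(BJ)/def2-SVP and the LUMO of partner A at 1.4 eV at B3LYP-D3(BJ)/def2-SVP.

Between the two ends of the step the calculation has a 5.2 kcal/mol reaction energy at ωB97M-V/def2-TZVP//B3LYP-D3(BJ)/def2-SVP in the gas phase, in free energy (harmonic, 1 atm), between the separate, relaxed molecules of the two sides. The climb itself comes out as a barrier of 37.7 kcal/mol at ωB97M-V/def2-TZVP//B3LYP-D3(BJ)/def2-SVP in the gas phase, in free energy (harmonic, 1 atm), above the separated molecules. The blind forecast of 38.0 kcal/mol for the barrier in free energy (harmonic, 1 atm) above the separated molecules at ωB97M-V/def2-TZVP//B3LYP-D3(BJ)/def2-SVP in the gas phase turned out 0.3 kcal/mol too high, which counts as a hit.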